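`C[S:5]C.C1CCC([C:4](=[O:2])[O:3][OH:1])C1`

Two methyl groups sit on S5 of the sulfide `C[S:5]C`, and those two carbons are all that S5 carries. In the peracid `C1CCC([C:4](=[O:2])[O:3][OH:1])C1`, C4 bears a cyclopentyl group, a double bond to O2 and a single bond to O3. O3 is joined to O1, and O1 carries H1, so the working end of this molecule is the chain O2, C4, O3, O1, H1, with the ring attached at C4. The step as drawn is `C[S:5]C.C1CCC([C:4](=[O:2])[O:3][OH:1])C1>>C[S:5](C)=[O:1].C1CCC([C:4]([OH:2])=[O:3])C1`. As drawn, from left to right, this step is an oxidation of a sulfide or thiophene at sulfur by a peracid.

Six bonds change among these atoms. Two of them make up the handover of the oxygen. The S5-O1 bond forms and the O1-O3 bond breaks, so O1 passes from the peracid to sulfur and gives the sulfoxide `C[S:5](C)=[O:1]`, drawn with a sulfur-oxygen double bond next to the two methyl groups. O1 does not take its hydrogen along: the O1-H1 bond breaks and the H1-O2 bond forms, so H1 crosses to the oxygen that started out doubly bonded to C4. That leaves the two oxygens on C4 to trade places. The C4-O2 bond drops to a single bond and the O3-C4 bond rises to a double bond, which gives the acid `[O:3]=[C:4]([OH:2])C1CCCC1`, with O2 as its hydroxyl oxygen and O3 as its carbonyl oxygen. The cyclopentyl group and the two methyl groups keep all their bonds, and they stay on C4 and S5.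

Both barriers are electronic energies in the gas phase, counted from the separated molecules, on geometries from B3LYP-D3(BJ)/def2-SVP. At M06-2X/def2-TZVP this step's barrier is 18.0 kcal/mol, at ωB97M-V/def2-TZVP 15.1 kcal/mol: a move by -2.9 kcal/mol. That move has a median of -3.1 kcal/mol in its class (56 steps computed alike) and runs from -3.6 kcal/mol to -2.9 kcal/mol in eight of ten: this step lies at the upper edge of that span. For a next step of this class computed alike: add the class's median to the barrier at M06-2X/def2-TZVP and allow for 0.5 kcal/mol: so near the sum came to the barrier at ωB97M-V/def2-TZVP in eight of ten or more of these steps. On this step itself 18.0 kcal/mol with the median added gives 14.9 kcal/mol, 0.2 kcal/mol from the 15.1 kcal/mol at ωB97M-V/def2-TZVP: within that allowance.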